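`C[C@@H:3]([CH3:6])[O:8][C:7](C(F)(F)F)=[O:5]>>C[CH:3]=[CH2:6].FC(F)(F)[C:7](=[O:8])[OH:5]`

`COC(=O)[C@@H:3]([CH3:6])[O:8][C:7](C(F)(F)F)=[O:5]>>COC(=O)[CH:3]=[CH2:6].FC(F)(F)[C:7](=[O:8])[OH:5]`

As drawn, from left to right, either reaction is an ester pyrolysis (syn elimination of an acid from a carboxylic or carbonic ester).

What stays the same in the isopropyl member and the 1-(methoxycarbonyl)ethyl member is the whole reacting frame. Each starts from a trifluoroacetate ester: C7 is the carbonyl carbon, double-bonded to O5, single-bonded to O8 and carrying a trifluoromethyl group, and O8 joins it to C3, a carbon with one hydrogen. C3 also carries C6, a methyl carbon, and H6 is one of the hydrogens on C6. In both reactions H6-O5 forms, while H6-C6 and C3-O8 break. In the same step C6-C3 rises to a double bond, O8-C7 rises to a double bond and C7-O5 drops to a single bond. The one change lies in the remaining group on C3, which sits directly on an atom at which a bond breaks. In the isopropyl member this group is another methyl group, and the ester is isopropyl trifluoroacetate. In the 1-(methoxycarbonyl)ethyl member it is a methoxycarbonyl group, bonded to C3 through its carbonyl carbon, and the ester is the trifluoroacetate of methyl lactate. The acid product of both is trifluoroacetic acid, with the former H6 on O5 and O8 as its carbonyl oxygen. The alkene product, with its double bond between C3 and C6, is propene from the isopropyl member and methyl acrylate from the 1-(methoxycarbonyl)ethyl member.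

At 1.0 kcal/mol or less a gap counts as too close to call; the zero of both barriers is the reactant at its lowest located minimum; all barriers here are electronic energies from one level, B3LYP-D3(BJ)/def2-SVP; each structure is the one optimised in the gas phase, with the solvent model added by a single-point calculation.

The isopropyl member's barrier stands at 43.0 kcal/mol and the 1-(methoxycarbonyl)ethyl member's at 45.4 kcal/mol in the gas phase: the two lie 2.4 kcal/mol apart, and the isopropyl member has the lower barrier.

In a conductor-like polarizable continuum model of acetonitrile one finds a barrier of 40.4 kcal/mol for the isopropyl member and of 44.4 kcal/mol for the 1-(methoxycarbonyl)ethyl member, a gap of 4.0 kcal/mol with the isopropyl member as the lower.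

The change from the gas phase to the conductor-like model of acetonitrile moves the isopropyl member's barrier by -2.6 kcal/mol and the 1-(methoxycarbonyl)ethyl member's by -1.0 kcal/mol; the gap between the two, counted as the 1-(methoxycarbonyl)ethyl member's barrier less the isopropyl member's, changes from +2.4 kcal/mol to +4.0 kcal/mol, by 1.6 kcal/mol.

With 157 pairs of 169 reactions of this class counted, a single barrier moves by a median of 0.6 kcal/mol, the gap of a pair by a median of 0.6 kcal/mol, signs left aside; eight of ten gaps stay within 1.4 kcal/mol; where the gap is called in the gas phase, in 105 pairs, the order holds in the conductor-like model of acetonitrile in 99, turns in none and is too close to call in 6; the count takes in this pair too.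

As for a further pair of this class, the gap in the conductor-like model of acetonitrile is usually found within 1.4 kcal/mol of the gap in the gas phase; a barrier's own median move, 0.6 kcal/mol, does not exceed a gap's 0.6 kcal/mol; how true the continuum model is lies outside these numbers.

This pair's own move of the gap, 1.6 kcal/mol, lies beyond the 1.4 kcal/mol that covers eight cases of ten; and the order stands: the lower barrier is the isopropyl member's in the gas phase and in the conductor-like model of acetonitrile.

How often such an estimate holds was counted on some computed cases of the class; for further cases it may hold less often.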